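Which bonds have to be made and broken to turn the reactant into the product in `C[C:1]1=[CH:9][C@H:7](C(F)F)[O:3]1>>C[C:1](/[CH:9]=[CH:7]/C(F)F)=[O:3]`?

As drawn, from left to right, this step is a four-electron ring opening of a 2H-oxete.

O3-C7 breaks, and it is the one bond lost outright; no pair of atoms that is unbonded in the reactant becomes bonded in the product. O3-C1 rises to a double bond, C9-C7 rises to a double bond, and C1-C9 drops to a single bond. The reactant is a four-membered ring holding one oxygen and one carbon-carbon double bond. The product is an open chain, a methyl ketone whose carbonyl carbon carries an alkene. Among the reacting atoms, C1 bears the methyl group, and C7 bears the difluoromethyl group and one hydrogen. C7 is a stereocentre in the reactant; in the product it is an alkene carbon and the stereocentre is gone. The product is drawn trans across C9-C7, with the carbonyl carbon C1 and the difluoromethyl group on opposite sides.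

A single level serves throughout, B3LYP-D3(BJ)/def2-SVP in the gas phase, for geometries and harmonic frequencies too; in this class one molecule becomes another; both reaction energies are taken between the reactant and the product, each at its lowest located minimum, the reactant side's energy being taken off the product side's. This step's reaction energy is -25.2 kcal/mol in electronic energy and -25.8 kcal/mol with zero-point energy: a correction of -0.6 kcal/mol. With the count of molecules unchanged no vibration is won from free motion or lost to it; each vibration holds zero-point energy even at absolute zero, and the correction comes from how stiff the vibrations are on either side. Across all classes, over 14,077 computed steps in which one molecule becomes another (none larger than 26 non-hydrogen atoms), 0.0 kcal/mol is the median correction, and from -0.9 kcal/mol to +1.8 kcal/mol lie four in five; where no class is known, nothing is added to the electronic reaction energy; keep a margin of 1.8 kcal/mol. -0.5 kcal/mol is the median correction of 319 counted steps of this one class; four in five of them lie from -0.9 kcal/mol to -0.2 kcal/mol; this step lies inside that range. To estimate the reaction energy with zero-point energy of a further step of this class, take 0.5 kcal/mol off its electronic reaction energy and allow 0.4 kcal/mol, that range's farthest reach from its median; the two margins come from how far the corrections scatter; the error of the level itself is in neither. Here the rule by the count of molecules leaves -25.2 kcal/mol as it stands, and the calculation gives -25.8 kcal/mol: a gap of 0.6 kcal/mol, inside that rule's margin of 1.8 kcal/mol. With the class's median instead, -25.2 kcal/mol less 0.5 kcal/mol makes -25.7 kcal/mol, 0.1 kcal/mol away from the computed -25.8 kcal/mol, inside the class's margin of 0.4 kcal/mol; on this step the class's rule is the closer of the two.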